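Let us put the step on the board: `C(N1c2c(N3CCC[C@H]3C1=O)nc1ncc(C(O)=O)c(O)c1[c:9]2)[CH:5]=[CH2:1]>>c1c(c(c2c(nc3N4CCC[C@H]4C(=O)N4c3[c:9]2[C@@H:5]([CH2:1])C4)n1)O)C(O)=O`. C9 is the ring carbon with the open valence, and its neighbour in the ring carries the amide nitrogen. That nitrogen bears an allyl arm. C5 is the inner alkene carbon of the arm, one methylene away from the nitrogen, and C1 is the terminal methylene. C5-C9 forms as a new bond. C1-C5 turns into a single bond, and C1 carries the open valence in the product.

What happens here is an attack of an aryl radical on an allyl group that closes a five-membered ring.

The forecaster reasoned that an aryl radical would be very reactive and poorly stabilised. It expected the trade of a pi bond for a strong sigma bond to be strongly exothermic. The forecaster concluded that the transition state should therefore be early, with a low barrier and a long forming bond. It also expected the rigid fused frame to add some cost, and it thought that twisting the allyl arm toward the radical lobe would add a little more.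

Now we look at the transition state. The computed structure shows a C5-C9 length of 2.27 Å at the transition state, and the product has a C5-C9 distance of 1.53 Å at the product end. The blind guess of 2.30 Å for C5-C9 at the saddle was 0.03 Å too long. For the alkene bond we line up three pictures: the calculation gives a C1-C5 length of 1.32 Å in the path's first minimum, C1-C5 at 1.35 Å at the transition state and C1-C5 at 1.49 Å at the path's product end.

How high is the climb? For the energies, the zero is the reactant-side minimum, in gas-phase electronic energy. Both energies and geometries were obtained with OrbMol v2, a neural network potential. This step carries a barrier of 3.8 kcal/mol. The blind guess of 6.0 kcal/mol for the barrier came out 2.2 kcal/mol too high. Finally, on the board we write a reaction energy of -29.2 kcal/mol from start to end of the path. One starting conformer lies behind the barrier. The potential was built to copy ωB97M-V with def2-TZVPD.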